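I start with what is drawn. The reactant is `C/[CH:1]=[N:4]/[C:8](C)(C)[C:9]#N`. C1 carries a hydrogen and a methyl group and is double-bonded to N4. N4 is singly bonded to C8. C8 is a saturated carbon with two methyl groups and the cyano carbon C9. The product is `C/[CH:1]=[N+:4](\[C:9]#N)[C-:8](C)C`. There the cyano group sits on N4, which is now drawn positive, and C8 is drawn negative with only its two methyl groups and N4 as neighbours.

I list the changes. N4-C9 forms. C8-C9 breaks. The cyano group moves from one atom to its direct neighbour. That is the whole step as drawn.

Now the expectations, before any number. The forecaster pictured the nitrogen lone pair reaching toward C9 while the cyano group bridges across from C8. The forecaster reasoned that this attack drives the step, so the new bond to nitrogen should develop before the old bond to carbon gives way. The forecaster argued that the bridge is continuous and that no intermediate should appear, so the path would run in one stage. It reasoned that the negative carbon would get no help from its methyl groups, and that the cyano group would burden a nitrogen already positive. The forecaster inferred that the transition state should come late. For the barrier it expected a very high value, since charge is separated with no medium around it, and it thought that the bridging would soften the cost only somewhat.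

I need conventions before I walk the path. For energies: barriers are counted from the minimum at the reactant end of the path; unless something else is named they are given in electronic energy, in the gas phase, at B3LYP-D3(BJ)/def2-SVP. For bonding: the bond orders are of Wiberg's kind, in the IAO basis.

I begin at the reactant end and look at where the cyano carbon stands between its two partners. 1% into the stretch of the path in which the bonds change, the electronic energy at B3LYP-D3(BJ)/def2-SVP in the gas phase stands at 36.1 kcal/mol above the minimum at the reactant end of the path; N4-C9 is 1.95 Å long (bond order 0.12), C8-C9 is 1.52 Å long (0.96).

Next I want the midpoint of each bond's change. N4-C9 reaches half of its change at 39% of the stretch of the path in which the bonds change. C8-C9 reaches half of its change at 63% of that stretch. The sequence: the blind forecast that N4-C9 would change before C8-C9 along the path holds: along the path C8-C9 lags behind N4-C9.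

Where is the top? The transition state comes at 69% of the stretch of the path in which the bonds change. On its position, the blind forecast that the transition state would be late holds: judged by how far the bond changes have come, the transition state is late.

How high is it? The calculation gives a barrier of 73.6 kcal/mol in electronic energy above the minimum at the reactant end of the path at B3LYP-D3(BJ)/def2-SVP in the gas phase. A second level on the same geometry yields a barrier of 83.8 kcal/mol in electronic energy above the minimum at the reactant end of the path at ωB97M-V/def2-TZVP//B3LYP-D3(BJ)/def2-SVP in the gas phase. The blind forecast of 55.0 kcal/mol for the barrier in electronic energy above the minimum at the reactant end of the path at B3LYP-D3(BJ)/def2-SVP in the gas phase came out 18.6 kcal/mol too low.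

I go on past the top, toward the product end, and look at the same two distances again. 96% into the stretch of the path in which the bonds change, the electronic energy at B3LYP-D3(BJ)/def2-SVP in the gas phase stands at 67.7 kcal/mol above the minimum at the reactant end of the path; N4-C9 is 1.37 Å long (bond order 1.07), C8-C9 is 2.09 Å long (0.12).

One question remains, the shape of the whole path. As for that, the blind forecast that the path would run in one stage holds: the path has a single stage.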